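Notes to self, structures first. The step as drawn: `F[C:3]1=[CH:6][C@@H:8]([SiH3:4])[CH:7]=[CH:2]1>>F[C:3]1=[CH:2][C@H:7]([SiH3:4])[CH:8]=[CH:6]1`. Fluorine sits on C3, and that carbon carries nothing else beyond its ring bonds. C3 is a reacting atom here, and it keeps its fluorine on both sides of the arrow. In the reactant the silyl group, Si4 with its three hydrogens, sits on C8, and C8 also carries one hydrogen. C8 is the one ring carbon outside the two double bonds. Its ring neighbours are C6 and C7, each with a single hydrogen. C2 also has one hydrogen, and it links C7 to C3. Both molecules are five-membered carbon rings with two ring double bonds, and each carries one fluorine and one silyl group.

As drawn, from left to right, this step is a [1,5]-sigmatropic shift of a silyl group around a cyclopentadiene ring.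

Now the account of the bonds. The reactant has its double bonds at C3-C6 and C7-C2, and the product has them at C2-C3 and C8-C6. Si4-C8 breaks and Si4-C7 forms, so the silyl group ends up on C7, the direct ring neighbour of the carbon it left. That makes one bond formed and one broken. The other four changes all lie in the ring. C7-C2 drops to a single bond, and C3-C6 drops to a single bond. C8-C6 rises to a double bond, and C2-C3 rises to a double bond. In the product C7 carries the silyl group and one hydrogen, and it is now the ring carbon outside the two double bonds. C8 is left with one hydrogen and is doubly bonded to C6. The three hydrogens stay on Si4 throughout, and each ring hydrogen stays on its own carbon. C3 has C6 as its double-bond partner in the reactant and C2 in the product. C3 lies two ring bonds from C8 by way of C6 in the reactant, and two ring bonds from C7 by way of C2 in the product. The fluorine-bearing carbon therefore stands in the same relation to the silyl-bearing carbon on both sides of the arrow.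

At B3LYP-D3(BJ)/def2-SVP in the gas phase: electronic energies, counted from the minimum at the reactant end of the path; a bond's progress is the share made of its change in Wiberg bond order between the path's two ends. The step has a barrier of 14.9 kcal/mol and a reaction energy of 0.0 kcal/mol. At the saddle point Si4-C7 measures 2.16 Å (bond order 0.43) and Si4-C8 measures 2.16 Å (bond order 0.43). At the saddle point the two forming and breaking bonds have come 50% of their way on the mean; its class, 152 steps computed alike, has a median of 51%, with eight of ten from 49% to 54%: this step lies at the lower edge of that span, within a point of its end. These steps split at their median reaction energy, +1.4 kcal/mol: the half with the lower reaction energies has its saddle points at a median of 50%, the other half at 52%: in this class the bonds have come less far at the saddle points of the steps with the lower reaction energies; this step is of the half with the lower reaction energies. Its class beside two others computed alike, in the order of their median reaction energies; each gives that median and the median of how far the bonds have come at the saddle points: a 1,3-dipolar cycloaddition of a nitrile ylide to an alkyne, 46 steps: -91.5 kcal/mol, 16%; a [3,3]-sigmatropic rearrangement of an allylic imidate to an amide (the Overman type), 90 steps: -19.1 kcal/mol, 45%; this step's class, 152 steps: +1.4 kcal/mol, 51%. A next step of this step's class has 3 points to allow for around the class's median: eight of ten or more of its steps keep within that; less far the lower that next step's reaction energy.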